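`Br[C:6]#[N+:8][O-:3].COC(=O)[C:5]1=[CH:2]CCC1=O`

A bromine atom sits on C6, and an ester group and a ketone carbonyl sit on C5, in `Br[C:6]#[N+:8][O-:3].COC(=O)[C:5]1=[CH:2]CCC1=O>>COC(=O)[C@@:5]12C(=O)CC[C@@H:2]1[C:6](Br)=[N:8][O:3]2`. The step drawn here, read from left to right, is a 1,3-dipolar cycloaddition of a nitrile oxide to an alkene.

What is each molecule on the left? The smaller one is bromonitrile oxide: C6 is triply bonded to N8, N8 bears a formal plus charge, and O3, bonded to N8, bears a formal minus charge. The other is a methyl ester built on a five-membered carbon ring, in which C5 is double-bonded to C2. C2 carries one hydrogen and a ring methylene group.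

What stands on the right? One neutral molecule with two five-membered rings that share the atoms C2 and C5. One ring is the carbon ring of the left side. The other is new and runs through C2, C5, O3, N8 and C6. C2 and C5 are drawn as stereocentres.

Which bonds are new, and which are gone? Two bonds form: C6-C2 forms, and O3-C5 forms. C2-C5 drops to a single bond. C6-N8, triple on the left, is double on the right. The formal charges on N8 and O3 are gone.

By reaction energy is meant the difference between the separate, relaxed molecules of the two sides; only the level of the energy changes: the geometries are those of B3LYP-D3(BJ)/def2-SVP; the energies are electronic, in the gas phase. This step's reaction energy is -45.9 kcal/mol at M06-2X/def2-TZVP and -50.8 kcal/mol at ωB97M-V/def2-TZVP, a shift of -4.9 kcal/mol. Within the class, over 1,539 counted steps, the shift has its median at -4.3 kcal/mol; -5.1 kcal/mol to -3.3 kcal/mol holds eight of ten; this step is among those counted and lies inside that span. For a further step of this class, the class's rule gives its reaction energy at ωB97M-V/def2-TZVP as the one at M06-2X/def2-TZVP less 4.3 kcal/mol, give or take 1.0 kcal/mol, as far as that span reaches from the median; it is the shift's spread that the margin measures: how near either level comes to the true value is another matter. On this step: -45.9 kcal/mol less 4.3 kcal/mol gives -50.2 kcal/mol, against -50.8 kcal/mol at ωB97M-V/def2-TZVP, 0.6 kcal/mol away, inside the margin.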